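At the reactant end of the path, before any bond has started to change, there are two separate molecules, `[N-]=[N+]=Nc1ccc(Cl)cc1` and `CC#CBr`. The whole step, with its reacting atoms labelled, is `Clc1ccc([N:1]=[N+:7]=[N-:5])cc1.C[C:4]#[C:3]Br>>C[c:4]1[n:5][n:7][n:1](-c2ccc(Cl)cc2)[c:3]1Br`.

The step drawn here, read from left to right, is a 1,3-dipolar cycloaddition of an azide to an alkyne.

What is the azide partner? Its chain of three nitrogen atoms runs N1, N7, N5. N1 is bonded to a benzene ring, N7 stands in the middle of the chain with a formal positive charge, and N5 is the terminal nitrogen with a formal negative charge. The benzene ring carries a chlorine atom at the para position, opposite the carbon that holds N1.

What is the alkyne partner? It is a chain of three carbon atoms with a bromine atom at one end. C3 and C4 are joined by the triple bond. C3 bears the bromine atom and C4 bears the methyl group, and neither of these two carbons carries a hydrogen atom.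

Which new bonds join the two molecules? There are two: N1-C3 forms and N5-C4 forms, in the same step. The nitrogen that holds the benzene ring goes to the carbon that holds the bromine atom, and the terminal nitrogen goes to the carbon that holds the methyl group.

What becomes of the bonds already there? Nothing breaks. N1-N7, N7-N5 and C3-C4 all remain as bonds between the same atoms, and the order of each goes down between the two ends of the path.

What does the product look like at the reacting atoms? The atoms N1, N7, N5, C4 and C3 now stand in one closed ring. Each keeps the group it had: N1 holds the chlorophenyl group, C3 the bromine atom and C4 the methyl group, while N5 and N7 carry no substituent. The bromine atom therefore sits on the ring atom next to N1, and the methyl group on the ring atom next to N5.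

What shape do the reacting atoms take on the way there? At the saddle point they form a ring of five atoms, made up of N1, N7, N5, C4 and C3.

At B3LYP-D3(BJ)/def2-SVP in the gas phase: electronic energies, counted from the complex of the two partners; a bond's progress is the share made of its change in Wiberg bond order between the path's two ends.

The barrier comes to 21.7 kcal/mol, the reaction energy to -64.3 kcal/mol.

The saddle point in numbers: N1-C3 2.26 Å (bond order 0.24) and N5-C4 2.16 Å (bond order 0.29).

21%: so far, on the mean, the two forming bonds have come at the saddle point; over 145 steps of the class, computed alike, the median is 22%, and the middle eight tenths run from 21% to 24%: this step lies at the lower edge of that span, within a point of its end.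

Halved at the median of their reaction energies, -66.6 kcal/mol, these steps show a median of 21% at the saddle points of the more downhill half and of 22% in the other half: within a point of each other: in this class the two halves do not part; this step is of the less downhill half.

The 87 classes computed alike, cut in three by their median reaction energies: in the most downhill third (-107.9 kcal/mol to -31.5 kcal/mol) the classes' saddle points lie at a median of 27%, in the middle third at 39%, in the third at the uphill end (-9.5 kcal/mol to +39.7 kcal/mol) at 51%; this step's class, at -66.6 kcal/mol, is of the first third; for related steps textbooks know this direction, the more downhill the earlier the saddle point, as the Hammond postulate.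

In this step's class the bonds have come within 2 points of the class's median in eight of ten or more of the steps: so much to allow for on a next step of the class.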